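I start with what is drawn. In `C[C:5]#[N+:9][CH2-:3]` the methylene end C3 carries the formal negative charge and sits next to the positive N9. C5 carries a methyl group. In `NC(=O)[CH:2]=[CH2:7]` the amide group sits on C2, and C7 is the free methylene end. C5-C7 forms and C3-C2 forms in the same step. That closes a five-membered ring, `CC1=NC[C@@H](C(N)=O)C1`.

How high would the climb be? The forecaster reasoned that an ylide with nothing on its carbanion carbon to spread the charge should be among the most reactive dipoles. It reasoned that the methyl group should change almost nothing. The forecaster thought that joining C3 to the substituted C2 would be the electronically poorer orientation, so it expected a slightly raised barrier, but that premise is probably mistaken, since a simple nitrile ylide is usually more nucleophilic at its nitrile carbon, here C5, which suits bonding to C7. It expected the release of energy to be large, since two pi bonds would be traded for two sigma bonds and the charge separation would vanish.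

Now I need a convention: unless something else is named, an energy here is an electronic energy at ωB97M-V/def2-TZVP on geometries from B3LYP-D3(BJ)/def2-SVP in the gas phase, and a barrier is counted from the separated molecules. At the saddle point, where the amide carbonyl group is s-cis to the reacting double bond beside it, the calculation finds a barrier of -0.9 kcal/mol in electronic energy above the separated molecules at ωB97M-V/def2-TZVP//B3LYP-D3(BJ)/def2-SVP in the gas phase. The blind forecast of 7.0 kcal/mol for the barrier in electronic energy above the separated molecules at ωB97M-V/def2-TZVP//B3LYP-D3(BJ)/def2-SVP in the gas phase lies 7.9 kcal/mol over the calculated value. The other side of the step comes out as a -78.9 kcal/mol reaction energy in electronic energy between the separate, relaxed molecules of the two sides at ωB97M-V/def2-TZVP//B3LYP-D3(BJ)/def2-SVP in the gas phase. On that energy, the blind forecast of -66.0 kcal/mol for the reaction energy in electronic energy between the separate, relaxed molecules of the two sides at ωB97M-V/def2-TZVP//B3LYP-D3(BJ)/def2-SVP in the gas phase lies 12.9 kcal/mol over the calculated value.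

I go on through the kinds of energy. With vibrations at rest counted in, I get a barrier of 0.3 kcal/mol in electronic energy with zero-point energy above the separated molecules at ωB97M-V/def2-TZVP//B3LYP-D3(BJ)/def2-SVP in the gas phase. The next kind yields a barrier of -0.1 kcal/mol in enthalpy above the separated molecules at ωB97M-V/def2-TZVP//B3LYP-D3(BJ)/def2-SVP in the gas phase. Then comes a barrier of 12.0 kcal/mol in free energy (harmonic, 1 atm) above the separated molecules at ωB97M-V/def2-TZVP//B3LYP-D3(BJ)/def2-SVP in the gas phase. Soft vibrations need care. After Grimme, the entropy of each vibration lies between that of a harmonic oscillator and that of a free rotor, nearer the rotor the softer the vibration, while zero-point energy and enthalpy stay harmonic. Treated that way, the same saddle point has a barrier of 12.8 kcal/mol in free energy (low modes after Grimme, 1 atm) above the separated molecules at ωB97M-V/def2-TZVP//B3LYP-D3(BJ)/def2-SVP in the gas phase. I change the standard state and find a barrier of 10.9 kcal/mol in free energy (low modes after Grimme, 1 M) above the separated molecules at ωB97M-V/def2-TZVP//B3LYP-D3(BJ)/def2-SVP in the gas phase.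

Last question: from where do I count? The two partners form a complex on the way in. Counted from there, the step shows a barrier of 3.0 kcal/mol in electronic energy above the complex of the two partners at ωB97M-V/def2-TZVP//B3LYP-D3(BJ)/def2-SVP in the gas phase.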